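`C[c:7]1[n:4][n:1][cH:5][n:9][n:8]1.C1CC1[CH:10]=[CH2:2]>>C[C@@:7]12[N:4]=[N:1][C@@H:5]([N:9]=[N:8]1)[CH2:2][C@H:10]2C1CC1`

`C[c:7]1[n:4][n:1][cH:5][n:9][n:8]1.O=[N+]([O-])[CH:10]=[CH2:2]>>C[C@:7]12[N:4]=[N:1][C@H:5]([N:9]=[N:8]1)[CH2:2][C@@H:10]2[N+](=O)[O-]`

One class holds both reactions shown: taken from left to right as drawn, either one is a Diels-Alder reaction of an azine with an alkene or allene.

The cyclopropyl member and the nitro member share one left-hand partner, an azine ring of four nitrogens and two carbons, with a methyl group on C7 and a hydrogen on C5, and the same labelled atoms react in both. Beside this azine, the cyclopropyl member has an alkene bearing a cyclopropyl group on C10, with C2 as its methylene end; the nitro member has an alkene bearing a nitro group on C10, again with C2 as the methylene end. Each right-hand side is a single bicyclic molecule with C7 and C5 as bridgeheads, linked by three bridges of two atoms each: N4 and N1, N8 and N9, C10 and C2. In both reactions C7-C10 forms and C5-C2 forms. C10-C2 drops to a single bond. N4-N1 and N8-N9 each rises to a double bond, while C7-N4, C7-N8, N1-C5 and N9-C5 each drops to a single bond. No link between two atoms is lost outright. The one group changed between the members stands on C10 on both sides, an atom whose bonds change: the cyclopropyl group is attached there through a ring carbon, the nitro group through its nitrogen. On the left-hand side C10 is the substituted end of the double bond; on the right-hand side it is also bonded to the bridgehead C7.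

Both reaction energies are defined alike: the difference between the separate, relaxed molecules of the two sides, with the left-hand side subtracted; structures are not part of the comparison: reactants and products are those optimised at B3LYP-D3(BJ)/def2-SVP for both levels; two reaction energies within 1.0 kcal/mol of each other are too close to call; otherwise the more negative one is named as the lower; what is compared throughout is the electronic reaction energy in the gas phase. At B3LYP-D3(BJ)/def2-SVP the reaction energy of the cyclopropyl member is -22.2 kcal/mol and that of the nitro member -21.1 kcal/mol: the cyclopropyl member is lower in reaction energy by 1.1 kcal/mol. The cyclopropyl member has a reaction energy of -25.9 kcal/mol at ωB97M-V/def2-TZVP, the nitro member one of -23.8 kcal/mol; the two differ by 2.1 kcal/mol, with the cyclopropyl member the lower. The difference, the nitro member's reaction energy less the cyclopropyl member's, is what a formal exchange would cost or give: the nitro member's reaction forwards together with the cyclopropyl member's backwards. As the level changes, the cyclopropyl member's reaction energy shifts by -3.7 kcal/mol, the nitro member's by -2.7 kcal/mol; with its sign, the difference is +1.1 kcal/mol before and +2.1 kcal/mol after the change, 1.0 kcal/mol apart. From 277 reactions of this class 319 pairs were formed and counted: the median sizes are 3.7 kcal/mol for the shift of a reaction energy and 0.6 kcal/mol for the change of a difference; in eight pairs out of ten the change stays at 1.2 kcal/mol or less; 233 pairs can be ranked at B3LYP-D3(BJ)/def2-SVP, and at ωB97M-V/def2-TZVP the ranking is unchanged in 198, reversed in 1 and lost, as too close, in 34; the pairs counted for the class include this pair. For a pair of the class that was not counted, estimate the difference at ωB97M-V/def2-TZVP by the one at B3LYP-D3(BJ)/def2-SVP; eight times out of ten the two lie within 1.2 kcal/mol; the lower member stays the lower in 198 of 233 pairs that can be ranked; single reaction energies are shifted at least twice as much, 3.7 kcal/mol against 0.6 kcal/mol in the median; the accuracy of either level is not what these counts test. Carried over unchanged, this pair's difference would be off by 1.0 kcal/mol, within the 1.2 kcal/mol allowed; and the cyclopropyl member keeps the lower reaction energy from B3LYP-D3(BJ)/def2-SVP to ωB97M-V/def2-TZVP.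

How often such an estimate holds was counted on some computed cases of the class; for further cases it may hold less often.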